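`N#CC[N:7]=[N+:9]=[N-:8].C[Si](C)(C)[C:2]#[CH:5]`

The bonds to be made are N7-C2 and N8-C5, and the reaction as drawn is `N#CC[N:7]=[N+:9]=[N-:8].C[Si](C)(C)[C:2]#[CH:5]>>C[Si](C)(C)[c:2]1[n:7](CC#N)[n:9][n:8][cH:5]1`. As drawn, from left to right, this step is a 1,3-dipolar cycloaddition of an azide to an alkyne. On the left stands cyanomethyl azide, a chain of three nitrogen atoms: N7 carries the cyanomethyl group, N9 in the middle bears a formal positive charge, and N8 at the end bears a formal negative charge. Its partner is trimethylsilylacetylene, an alkyne in which C2 carries the trimethylsilyl group and C5 carries a hydrogen atom. On the right stands one neutral molecule, a triazole with a five-membered ring. That ring runs C2, N7, N9, N8, C5 and back to C2. N7-C2 is the new bond between the substituted end of the azide and the silyl-bearing carbon; N8-C5 is the new bond between the bare end of the azide and the hydrogen-bearing carbon. No bond is lost outright in the drawing. C2-C5 is a triple bond on the left and a ring bond on the right. N7-N9 and N9-N8 are each a double bond on the left and a ring bond on the right. In the product the trimethylsilyl group on C2 and the cyanomethyl group on N7 stand on neighbouring ring atoms. Only the level of the energy changes: the geometries are those of B3LYP-D3(BJ)/def2-SVP; all energies are electronic energies in the gas phase; by reaction energy is meant the difference between the separate, relaxed molecules of the two sides. This step's reaction energy reads -67.2 kcal/mol at M06-2X/def2-TZVP and -69.7 kcal/mol at ωB97M-V/def2-TZVP: the reaction energy shifts by -2.5 kcal/mol. Among the 427 steps counted for this class, the median shift is -3.5 kcal/mol, with eight of ten between -4.5 kcal/mol and -3.1 kcal/mol; among those counted, this step lies over that span. On a further step of the class, the estimate of the reaction energy at ωB97M-V/def2-TZVP is the value at M06-2X/def2-TZVP less 3.5 kcal/mol, usually to within 1.0 kcal/mol, that span's farthest reach from its median; it is the shift's spread that the margin measures: how near either level comes to the true value is another matter. Worked on this step, -67.2 kcal/mol less 3.5 kcal/mol makes -70.7 kcal/mol, where ωB97M-V/def2-TZVP gives -69.7 kcal/mol; the difference, 1.0 kcal/mol, is inside the margin; a step beyond the span's end nearer the median can still lie inside the margin, which is the span's longer side.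

How often such an estimate holds was counted on some computed cases of the class; for further cases it may hold less often.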